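`CC(C)C[SiH2:1][C:2](C)=[O:9]`

Si1-O9 forms and Si1-C2 breaks, reading left to right across `CC(C)C[SiH2:1][C:2](C)=[O:9]>>CC(C)C[SiH2:1][O:9][C:2]C`. The step drawn here, read from left to right, is a 1,2-shift of silicon from carbon to oxygen in an acylsilane. Left side, `C[C:2](=[O:9])[SiH2:1]CC(C)C`: a neutral acylsilane with C2 as its carbonyl carbon. C2 carries a methyl group, holds O9 by a double bond, and is bonded to Si1. Si1 carries two hydrogens and an isobutyl group, attached through that group's methylene carbon. Right side, `C[C:2][O:9][SiH2:1]CC(C)C`: a neutral isomer of the left-hand molecule, and a carbene. Its chain runs from the isobutyl group through Si1 and O9 to C2. C2-O9 drops to a single bond. O9 now has two neighbours, bridging Si1 and C2. C2 has two neighbours as well, O9 and the methyl carbon, and is drawn with no hydrogen and no formal charge. Both levels are run on one set of geometries, from B3LYP-D3(BJ)/def2-SVP; the energies are electronic, in the gas phase; a reaction energy is the difference between the reactant and the product, each at its lowest located minimum. This step's reaction energy reads 33.3 kcal/mol at B3LYP-D3(BJ)/def2-SVP and 30.1 kcal/mol at B3LYP-D3(BJ)/def2-TZVP: the reaction energy shifts by -3.2 kcal/mol. Among the 105 steps counted for this class, the median shift is -3.7 kcal/mol and eight of ten fall between -4.2 kcal/mol and -3.3 kcal/mol; this step is among those counted and lies over that span. For a further step in this class, the reaction energy at B3LYP-D3(BJ)/def2-TZVP is estimated as the one at B3LYP-D3(BJ)/def2-SVP less 3.7 kcal/mol; the margin is 0.5 kcal/mol, that span's farthest reach from its median; that margin is on the change of level alone. Applied to this step, the rule turns 33.3 kcal/mol into 29.6 kcal/mol (less 3.7 kcal/mol), where B3LYP-D3(BJ)/def2-TZVP gives 30.1 kcal/mol, a gap of 0.5 kcal/mol, inside the margin; a step beyond the span's end nearer the median can still lie inside the margin, which is the span's longer side.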